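Start with the ketone `C[NH:8]C(N)(N)[C:4]([CH3:2])=O`. The carbonyl carbon C4 carries the methyl group C2 on one side and a fully substituted carbon on the other. That neighbouring carbon holds two free amino groups and the methylamino nitrogen N8, which has one hydrogen and one methyl group of its own. N8 and C4 are thus separated by a single carbon, and the methyl carbon C2 hangs directly on C4.

With labels, the step is written `C[NH:8]C(N)(N)[C:4](=O)[CH3:2]>>C[NH+:8](C(N)(N)[C-:4]=O)[CH3:2]`. Two bonds change. C2-C4 breaks, and C2-N8 forms, so the methyl group leaves the carbonyl carbon and ends up on the nitrogen. In the product `C[NH+:8]([CH3:2])C(N)(N)[C-:4]=O` N8 has four substituents, two methyl groups among them, and is drawn with a positive charge. C4 keeps its double bond to oxygen and its bond to the central carbon, has nothing else attached, and is drawn with a negative charge. A neutral ketone has become a species with two formal charges, one carbon apart.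

For a chemist who wants to use such a result, two questions are open. How high is the barrier for moving a methyl group from carbon to nitrogen in this way? And how far does the answer depend on the level at which the energy is evaluated?

A word on conventions comes before any energy: what follows is electronic energy at B3LYP-D3(BJ)/def2-SVP in the gas phase wherever nothing else is named, with each barrier counted from the minimum at the reactant end of the path. The saddle point and the two minima were optimised at that level, and the remaining levels are single points on these structures.

At the geometry's own level the methyl shift has a 92.6 kcal/mol barrier in electronic energy above the minimum at the reactant end of the path at B3LYP-D3(BJ)/def2-SVP in the gas phase. The product side is described by a reaction energy in electronic energy between the minima at the two ends of the path at B3LYP-D3(BJ)/def2-SVP in the gas phase that comes to 66.7 kcal/mol.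

Next in line is the single point that yields a 98.5 kcal/mol barrier in electronic energy above the minimum at the reactant end of the path at M06-2X/def2-TZVP//B3LYP-D3(BJ)/def2-SVP in the gas phase. As for the shift, set against B3LYP-D3(BJ)/def2-SVP, M06-2X/def2-TZVP//B3LYP-D3(BJ)/def2-SVP raises the barrier, counted from the minimum at the reactant end of the path, by 5.9 kcal/mol, both in electronic energy in the gas phase. For the two ends of the path this calculation has a reaction energy in electronic energy between the minima at the two ends of the path at M06-2X/def2-TZVP//B3LYP-D3(BJ)/def2-SVP in the gas phase that comes to 64.7 kcal/mol.

The third evaluation returns a 98.5 kcal/mol barrier in electronic energy above the minimum at the reactant end of the path at ωB97M-V/def2-TZVP//B3LYP-D3(BJ)/def2-SVP in the gas phase. Here, set against B3LYP-D3(BJ)/def2-SVP, ωB97M-V/def2-TZVP//B3LYP-D3(BJ)/def2-SVP raises the barrier, counted from the minimum at the reactant end of the path, by 5.9 kcal/mol, both in electronic energy in the gas phase. The charged product is placed by a reaction energy in electronic energy between the minima at the two ends of the path at ωB97M-V/def2-TZVP//B3LYP-D3(BJ)/def2-SVP in the gas phase that comes to 65.4 kcal/mol.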